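Which bonds have to change in `c1cncc([C@H:7]2[N:2]=[CH:5][CH2:4]2)c1>>c1cncc(/[CH:7]=[N:2]/[CH:5]=[CH2:4])c1`? I list them. C4-C7 is the one bond that breaks. C4-C5 rises to a double bond. N2-C7 rises to a double bond. C5-N2 drops to a single bond. I see no new bond between atoms that were apart. Cutting C4-C7 leaves the four ring atoms as an open chain, so I read it in order: C7, N2, C5, C4.

Now I check the structures. The drawn reactant holds a ring of four atoms, one nitrogen and three carbons. Its drawn double bond is C5-N2. C7 carries the pyridine ring and one hydrogen. C4 is the methylene of the ring. The drawn product has double bonds at N2-C7 and C4-C5. The pyridine ring stays on C7, and none of its bonds stands among those that change.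

The step drawn here, read from left to right, is a four-electron ring opening of a 1-azetine.

I write down what is open. How high is the saddle point of this step? Which number do I quote, given that one saddle point can carry several? How far does that number move on the same geometries when the level changes? Where does the step lead?

I need a convention for the energies now. Energies are given in electronic energy at ωB97M-V/def2-TZVP//B3LYP-D3(BJ)/def2-SVP in the gas phase, unless something else is named, and a barrier is counted from the reactant at its lowest located minimum.

I take the height on that footing. The ring opening carries a barrier in electronic energy above the reactant at its lowest located minimum at ωB97M-V/def2-TZVP//B3LYP-D3(BJ)/def2-SVP in the gas phase that comes to 30.0 kcal/mol.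

That is one quote for this saddle point. I keep the geometries and change the level. On the geometries optimised at B3LYP-D3(BJ)/def2-SVP, the saddle point's and those of the minima on both sides, the barrier in electronic energy above the reactant at its lowest located minimum in the gas phase comes to 26.2 kcal/mol at B3LYP-D3(BJ)/def2-SVP, 26.4 kcal/mol at B3LYP/6-31G(d), 29.2 kcal/mol at M06-2X/def2-TZVP and 30.0 kcal/mol at ωB97M-V/def2-TZVP.

Next I set two of these against the level that supplied the geometries. Set against B3LYP-D3(BJ)/def2-SVP, B3LYP/6-31G(d)//B3LYP-D3(BJ)/def2-SVP moves the barrier, counted from the reactant at its lowest located minimum, by 0.3 kcal/mol, which counts as about the same, both in electronic energy in the gas phase. Set against B3LYP-D3(BJ)/def2-SVP, M06-2X/def2-TZVP//B3LYP-D3(BJ)/def2-SVP raises the barrier, counted from the reactant at its lowest located minimum, by 3.1 kcal/mol, both in electronic energy in the gas phase.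

I turn to the last question, where the step leads.

The opening has a reaction energy in electronic energy between the minima at the two ends of the path at B3LYP-D3(BJ)/def2-SVP in the gas phase that comes to -13.2 kcal/mol.

The opening also has a reaction energy in electronic energy between the minima at the two ends of the path at ωB97M-V/def2-TZVP//B3LYP-D3(BJ)/def2-SVP in the gas phase that comes to -7.6 kcal/mol.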